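How high is the barrier of this step, and which of the many numbers quoted for it counts as the barrier?

Start with the drawing, `CC(=O)N[c:2]1o[cH:9][cH:7][cH:5]1.COC(=O)OC[CH:4]=[O:1]>>COC(=O)OC[C@H:4]1[C@@:2]2(NC(C)=O)O[C@H:9]([CH:7]=[CH:5]2)[O:1]1`, and with what sits on the reacting atoms. C2 is a furan carbon beside the ring oxygen, and it carries the nitrogen of an acetamido group. C9 is the other ring carbon beside that oxygen, and it bears a hydrogen. C4 is the aldehyde carbon, doubly bonded to O1, and its methylene neighbour carries the methyl carbonate group.

The step drawn here, read from left to right, is a hetero-Diels-Alder reaction of a diene with a heterodienophile.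

Two bonds form, C2-C4 and C9-O1. In the ring, C5-C7 rises to a double bond, while C2-C5 and C7-C9 drop to single bonds. C4-O1 drops to a single bond as well. At the transition state the reacting atoms form a ring of six atoms, and the approach is exo.

What might one guess from this alone? The forecaster reasoned that the nitrogen donor on C2 would pair sensibly with the aldehyde. It reasoned that aldehydes would be less willing partners than activated alkenes. It also reasoned that the furan would be a reluctant diene because it would sacrifice its ring stabilisation. The forecaster expected that loss to offset much of the gain from trading two pi bonds for two sigma bonds. It also expected the new acetal carbon-oxygen bond to be reasonably strong, so the balance should still lie downhill.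

Now fix the convention: here the level is ωB97M-V/def2-TZVP//B3LYP-D3(BJ)/def2-SVP in the gas phase, energies are told in electronic energy and a barrier is measured from the separated molecules, save where something else is named. On that footing the calculation arrives at a barrier of 20.1 kcal/mol at ωB97M-V/def2-TZVP//B3LYP-D3(BJ)/def2-SVP in the gas phase, in electronic energy, above the separated molecules. The blind forecast of 17.0 kcal/mol for the barrier in electronic energy above the separated molecules at ωB97M-V/def2-TZVP//B3LYP-D3(BJ)/def2-SVP in the gas phase came out 3.1 kcal/mol too low.

That is one number of several for the same saddle point. With zero-point energy included, the figure is a barrier of 21.9 kcal/mol at ωB97M-V/def2-TZVP//B3LYP-D3(BJ)/def2-SVP in the gas phase, in electronic energy with zero-point energy, above the separated molecules. Enthalpy is the next kind, with a barrier of 21.1 kcal/mol at ωB97M-V/def2-TZVP//B3LYP-D3(BJ)/def2-SVP in the gas phase, in enthalpy, above the separated molecules. The harmonic free energy brings a barrier of 36.2 kcal/mol at ωB97M-V/def2-TZVP//B3LYP-D3(BJ)/def2-SVP in the gas phase, in free energy (harmonic, 1 atm), above the separated molecules.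

The treatment of low modes after Grimme gives each vibration an entropy between that of a harmonic oscillator and that of a free rotor, the closer to the rotor the softer the vibration, while zero-point energy and enthalpy stay harmonic. That treatment brings a barrier of 36.8 kcal/mol at ωB97M-V/def2-TZVP//B3LYP-D3(BJ)/def2-SVP in the gas phase, in free energy (low modes after Grimme, 1 atm), above the separated molecules. The standard state comes next, and the harmonic treatment then stands at a barrier of 34.3 kcal/mol at ωB97M-V/def2-TZVP//B3LYP-D3(BJ)/def2-SVP in the gas phase, in free energy (harmonic, 1 M), above the separated molecules. Combining both choices leaves a barrier of 34.9 kcal/mol at ωB97M-V/def2-TZVP//B3LYP-D3(BJ)/def2-SVP in the gas phase, in free energy (low modes after Grimme, 1 M), above the separated molecules.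

Now keep the structures and change the method: on the geometries optimised at B3LYP-D3(BJ)/def2-SVP, the saddle point's and those of the minima on both sides, the barrier in electronic energy above the separated molecules in the gas phase comes to 17.1 kcal/mol at B3LYP-D3(BJ)/def2-SVP, 24.0 kcal/mol at B3LYP/6-31G(d), 18.7 kcal/mol at ωB97X-D/def2-SVP, 23.2 kcal/mol at ωB97X-D/def2-TZVP and 20.1 kcal/mol at ωB97M-V/def2-TZVP. Set against the level of the geometries, from B3LYP-D3(BJ)/def2-SVP to B3LYP/6-31G(d)//B3LYP-D3(BJ)/def2-SVP the barrier, counted from the separated molecules, rises by 6.9 kcal/mol; both barriers are in electronic energy in the gas phase. Likewise, from B3LYP-D3(BJ)/def2-SVP to ωB97X-D/def2-SVP//B3LYP-D3(BJ)/def2-SVP the barrier, counted from the separated molecules, rises by 1.6 kcal/mol; both barriers are in electronic energy in the gas phase. In the same comparison, from B3LYP-D3(BJ)/def2-SVP to ωB97X-D/def2-TZVP//B3LYP-D3(BJ)/def2-SVP the barrier, counted from the separated molecules, rises by 6.1 kcal/mol; both barriers are in electronic energy in the gas phase.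

Where does the step lead? It ends with a -4.7 kcal/mol reaction energy at ωB97M-V/def2-TZVP//B3LYP-D3(BJ)/def2-SVP in the gas phase, in electronic energy, between the separate, relaxed molecules of the two sides. The blind forecast of -9.0 kcal/mol for the reaction energy in electronic energy between the separate, relaxed molecules of the two sides at ωB97M-V/def2-TZVP//B3LYP-D3(BJ)/def2-SVP in the gas phase came out 4.3 kcal/mol too low. The path closes on a 4.9 kcal/mol reaction energy at ωB97M-V/def2-TZVP//B3LYP-D3(BJ)/def2-SVP in the gas phase, in electronic energy, between the minima at the two ends of the path. The calculation also holds a 12.3 kcal/mol reaction energy at B3LYP-D3(BJ)/def2-SVP in the gas phase, in electronic energy, between the minima at the two ends of the path.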